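Bonds to make and break, by label, all in this one step: `N[C:2](=O)[O:1][C:4](=O)[O:3]O>>O=[C:4]=[O:1].N[C:2](=O)[O:3]O`. Its class: steps of two public data sets, computed anew, in which bonds between the same elements form, break and change their order in the same pattern. C2-O3 forms, C2-O1 breaks, C4-O3 breaks, and C4-O1 rises to a double bond. That is one bond forming, two breaking and one changing its order. The reactant `N[C:2](=O)[O:1][C:4](=O)[O:3]O` is an open chain, with no ring as drawn, and I read it from the nitrogen end. An amino group stands on C2, which also carries a carbonyl oxygen and a single bond to O1. O1 is the bridging oxygen, singly bonded to C2 on one side and to C4 on the other. C4 is the second carbonyl carbon: besides its carbonyl oxygen and O1 it holds O3. O3 is a peroxide oxygen, joined to C4 and to a terminal hydroxyl oxygen. Hydrogens stand only on the amino nitrogen and on that terminal oxygen. Neither C2 nor C4 has a carbon neighbour. The oxygen-oxygen bond, the amino group and both carbonyl groups stay as drawn, and the terminal oxygen stays on O3. The reacting atoms are C2, O1, C4 and O3, and at the saddle point they form a ring of four atoms. New in the products: `O=[C:4]=[O:1]` is carbon dioxide, with C4 now double-bonded to O1 as well as to its carbonyl oxygen, and `N[C:2](=O)[O:3]O` has the new C2-O3 bond, which leaves C2 bearing the amino group, its carbonyl oxygen and the hydroperoxy unit. Counted from the minimum at the reactant end of the path: electronic energies, gas phase, geometries from B3LYP-D3(BJ)/def2-SVP throughout. Between M06-2X/def2-TZVP and ωB97M-V/def2-TZVP this step's barrier moves by -3.2 kcal/mol: from 42.6 kcal/mol to 39.4 kcal/mol. In its class, 112 steps computed alike, the same change comes to -3.6 kcal/mol in the median and to between -5.0 kcal/mol and -2.8 kcal/mol in eight of ten: this step lies inside that span. Add the class's median to a barrier at M06-2X/def2-TZVP: in eight of ten or more of these steps the sum lay within 1.4 kcal/mol of the barrier at ωB97M-V/def2-TZVP; on a next step of the class allow for as much. For this step too the sum came within the allowance: 39.0 kcal/mol, 0.4 kcal/mol from its barrier at ωB97M-V/def2-TZVP; without the median added the miss is 3.2 kcal/mol; this step is itself among the 112 steps counted.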